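Question: for the ring closure `C[c:7]1[n:8][c:1](O)[nH][c:5]1N>>C[C:7]1=[N:8][C:1]2(O)N[C:5]12N`, how high is the barrier, how long is the new bond at the saddle point, and where on the path does the transition state lie?

A forecaster was given the two drawn structures, the list of bonds that change, the method and the medium, and nothing that a calculation produces. What the structures show is this. The reactant `C[c:7]1[n:8][c:1](O)[nH][c:5]1N` is a five-membered ring in which C1 carries the hydroxy group, C5 the amino group and C7 the methyl group. C1 and C5 are each joined to the ring nitrogen that bears a hydrogen, and they are not joined to one another. In the product `C[C:7]1=[N:8][C:1]2(O)N[C:5]12N` the bond C1-C5 forms across the ring. The result is a three-membered ring fused to a four-membered ring; at the transition state C1, C5 and the NH nitrogen between them make up the ring of three atoms, while the reacting atoms C1, C5, C7 and N8 make up the larger ring. The only double bond left in the drawing lies between C7 and N8.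

The forecaster reasoned that the step gives up the delocalization of the five-membered ring and builds two small rings in exchange. It thought that the hydroxy and amino groups could help the carbons that bear them somewhat, but that they could not offset this loss. The methyl group was thought to be a spectator. The forecaster concluded that the product should lie high above the reactant, and that the barrier should stand a little above the product. From the climb it inferred that the transition state should look like the product. The forming bond was expected to have closed a good part of the way from its distance across the flat ring toward a single bond.

Now the geometry from the calculation. The saddle point has a single imaginary frequency of 375i cm-1, and the path has a single stage. It shows C1-C5 at 1.77 Å at the transition state, and the path ends with C1-C5 at 1.49 Å at the product end of the path. For the extent of bonding, by bond order is meant the Wiberg bond order in the IAO basis, by charge the IAO charge, at B3LYP-D3(BJ)/def2-SVP. The calculation gives a bond order of 0.46 for C1-C5 at the transition state, and C1-C5 has made 47% of its change in bond order. Around the ring it gives a bond order of 1.12 for C5-C7, a bond order of 1.52 for C7-N8 and a bond order of 0.99 for C1-N8.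

For the energies, the level is M06-2X/def2-TZVP//B3LYP-D3(BJ)/def2-SVP in the gas phase and the energies are given in electronic energy, unless something else is named; a barrier is counted from the minimum at the reactant end of the path. The calculation gives an 85.8 kcal/mol barrier in electronic energy above the minimum at the reactant end of the path at M06-2X/def2-TZVP//B3LYP-D3(BJ)/def2-SVP in the gas phase. For the whole step it gives a reaction energy of 73.8 kcal/mol in electronic energy between the minima at the two ends of the path at M06-2X/def2-TZVP//B3LYP-D3(BJ)/def2-SVP in the gas phase.

The verdicts, item by item. On the height of the climb: the blind forecast of 85.0 kcal/mol for the barrier in electronic energy above the minimum at the reactant end of the path at M06-2X/def2-TZVP//B3LYP-D3(BJ)/def2-SVP in the gas phase came out 0.8 kcal/mol too low, which counts as a hit. On the length of the new bond: the blind forecast of 1.90 Å for C1-C5 at the transition state came out 0.13 Å too long, which counts as a hit. On the place of the saddle point along the path: the blind forecast that the transition state would be late does not hold: the transition state is central.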